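What has to be known before anything else is what the drawing holds: `C([n+]1c([c:6]([CH:1]=[CH2:3])sc1)C)C1=C(N2[C@@H]([C@@H](C2=O)NC(/C(c2nc(N)sc2)=N\OC)=O)SC1)C(=O)[O-].[C:8](C)(C)C>>c1([c:6](sc[n+]1CC1=C(N2C([C@H]([C@H]2SC1)NC(/C(=N\OC)c1nc(N)sc1)=O)=O)C(=O)[O-])[CH:1][CH2:3][C:8](C)(C)C)C`.

The forecaster thought first of the new radical on C1 and pictured it spread into the ring at C6. It reasoned that the tert-butyl radical should be strongly nucleophilic, and that the positively charged ring should lower the acceptor orbital of the vinyl group. The forecaster expected this polar match to stabilise the transition state through partial electron transfer from the radical to the alkene. It judged that attack at C3 would keep the three methyl groups away from the ring. Some cost was expected all the same because the radical centre C8 must pyramidalise. The forecaster reasoned that a strong sigma bond gained for a pi bond should make the step clearly exothermic. It inferred an early transition state with a long forming bond. The forecaster argued that the attraction between the two partners should add to the climb and offset the polar help.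

The drawing shows an attack of a carbon radical on the methylene end of a vinyl arene.

Two things have to be known to test all this: how long the forming bond is at the transition state, and how high that transition state stands. What lies behind the numbers has to be known too.

Geometries and energies stem from a neural network potential named OrbMol v2.

One convention applies throughout: energies are gas-phase electronic energy, measured from the complex of the two partners.

What becomes of the vinyl double bond? The reactant has a C3-C1 distance of 1.33 Å in the path's first minimum, the transition state C3-C1 measuring 1.35 Å at the saddle point and the product C3-C1 measuring 1.49 Å in the path's last minimum. What about the link between the vinyl group and the ring? The reactant has a C1-C6 distance of 1.46 Å in the path's first minimum, the transition state C1-C6 measuring 1.45 Å at the transition state and the product C1-C6 measuring 1.39 Å at the path's end.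

That leaves the forming bond, the length that can be tested directly. The product has C3-C8 of length 1.55 Å at the product end, and the transition state has C3-C8 of length 2.42 Å in the transition structure. The forecast of 2.31 Å for C3-C8 turned out 0.11 Å too short.

What separates the two sides in energy? This step carries a -30.2 kcal/mol reaction energy, between the minima at either end.

And how high does the transition state stand? The step faces a 3.7 kcal/mol barrier. The blind guess of 5.0 kcal/mol for the barrier was 1.3 kcal/mol too high. One arrangement and conformer of the partners was followed, and a lower one may exist. The potential imitates ωB97M-V in def2-TZVPD.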